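I begin with the drawing: `CC1(C(F)(F)F)CC[C:6](=[O+:1][O-:3])[CH2:2]C1>>C[C@@]1(C(F)(F)F)CC[C:6]([O:1][OH:3])=[CH:2]C1`

The starting molecule has a six-membered ring. One ring carbon carries a methyl group and a trifluoromethyl group. The ring carbon opposite it is C6, and C6 is double-bonded to O1. O1 carries the end oxygen, O3. As drawn, O1 has a formal positive charge and O3 a formal negative charge. C2 is a ring methylene next to C6, and H2 is one of its two hydrogens. One further ring methylene separates C2 from the carbon with the methyl and trifluoromethyl groups. Neither of those two groups is bonded to a reacting atom.

As drawn, from left to right, this step is a 1,4-shift of a hydrogen from the syn alkyl group of a carbonyl oxide to its end oxygen.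

Now I list the changes. H2-O3 forms. H2-C2 breaks. C2-C6 rises to a double bond. C6-O1 drops to a single bond. O1 and O3 stay bonded to each other.

That leaves four questions. Where is H2 at the saddle point? Which bond has come further? How high is the climb? Where does the step end?

I take the geometry. H2 starts on C2, with H2-C2 measuring 1.10 Å at the reactant end of the path. It ends on O3, with H2-O3 measuring 0.97 Å at the product end of the path. The saddle point has a single imaginary frequency of 1546i cm-1. Its optimised structure has 1.38 Å for H2-O3 and 1.34 Å for H2-C2 at the transition state. The path has a single stage.

Next I need bond orders and charges, and the charges are IAO charges and the bond orders are of Wiberg's kind, in the IAO basis, at B3LYP-D3(BJ)/def2-SVP. The bond to O3 has an H2-O3 bond order of 0.36 at the transition state, and the bond to C2 has an H2-C2 bond order of 0.51. H2-O3 has made 40% of its change in bond order. H2-C2 has made 44% of its change in bond order. So I settle the second question: at the transition state, H2-C2 and H2-O3 are about equally far along.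

What about the two ring-side bonds? The saddle point has a C2-C6 bond order of 1.31 at the transition state and a C6-O1 bond order of 1.33.

Where does this structure lie between the two ends? This is a central transition state, with a synchronicity of 0.96 at the transition state.

What happens to the charge on the receiving oxygen? O3 has a charge of -0.46 e on O3 at the reactant end of the path, and the saddle point brings a charge of -0.40 e on O3 at the transition state. And on the travelling hydrogen? H2 has a charge of 0.18 e on H2 at the reactant end of the path, and then a charge of 0.24 e on H2 at the transition state.

Now I turn to the energy. Unless something else is named, barriers are counted from the minimum at the reactant end of the path and given in electronic energy, in the gas phase, at PBE0-D3(BJ)/def2-SVP//B3LYP-D3(BJ)/def2-SVP. The climb comes out as a 12.9 kcal/mol barrier above the minimum at the reactant end of the path, in electronic energy at PBE0-D3(BJ)/def2-SVP//B3LYP-D3(BJ)/def2-SVP in the gas phase.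

One question remains, the end of the step. The calculation closes it with a -20.4 kcal/mol reaction energy between the minima at the two ends of the path, in electronic energy at PBE0-D3(BJ)/def2-SVP//B3LYP-D3(BJ)/def2-SVP in the gas phase.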